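Look at the groups around the reacting atoms in `C/N=[C:1](\C)[N:3](N)[C:8](C)=[CH2:4]>>C/N=[C:1](\C)[CH2:4]/[C:8](C)=[N:3]/N`. C1 carries a methyl group and a double bond to a nitrogen that bears a methyl group of its own, and its third bond runs to N3. N3 carries an amino group and is bonded to both C1 and C8. C8 carries a methyl group and a double bond to C4, a methylene end. Its class: steps of two public data sets, computed anew, in which bonds between the same elements form, break and change their order in the same pattern.

What kind of molecule do you have here? It is an open chain, an amidine built on C1, whose N3 also bears the amino group and an isopropenyl group made up of C8, C4 and the methyl group on C8.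

What has to change? C4-C1 forms and C1-N3 breaks, so C1 leaves N3 and takes its methyl group and its methyl-bearing nitrogen along to C4. C8-N3 rises to a double bond, and C4-C8 drops to a single bond. Does any hydrogen change its place? You can count them: C4 bears two hydrogens on both sides, and the amino group stays on N3 with its nitrogen-nitrogen bond intact.

What is new in the product? It is again an open chain, and C4 is now a methylene link between two imine carbons, C1 and C8. N3 has become the doubly bonded nitrogen of a hydrazone, with the amino group as its one substituent. At the saddle point the reacting atoms form a ring of four atoms: C1, N3, C8 and C4.

Barriers from the minimum at the reactant end of the path, in electronic energy, in the gas phase, on geometries optimised at B3LYP-D3(BJ)/def2-SVP. At B3LYP/def2-SVP this step's barrier is 55.7 kcal/mol, at B3LYP-D3(BJ)/def2-SVP 56.3 kcal/mol: a move by +0.6 kcal/mol. Over 196 steps of the class, computed alike, that change has a median of -0.1 kcal/mol; its middle eight tenths run from -1.3 kcal/mol to +0.7 kcal/mol: this step lies inside that span. The class's median move, -0.1 kcal/mol, is small: what counts on a next step of this class computed alike is the allowance: the barrier at B3LYP/def2-SVP with the median added came within 1.2 kcal/mol of the barrier at B3LYP-D3(BJ)/def2-SVP in eight of ten or more of these steps. For this step the sum is 55.6 kcal/mol and the barrier at B3LYP-D3(BJ)/def2-SVP 56.3 kcal/mol: 0.7 kcal/mol apart, within the allowance; taken as it is, the barrier at B3LYP/def2-SVP misses that at B3LYP-D3(BJ)/def2-SVP by 0.6 kcal/mol; this step is one of the 196 steps counted.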